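As drawn, `CC[C:3](=[CH2:5])[CH:2]=[O:6]` carries an ethyl group on C3, which stands between the methylene carbon C5 and the aldehyde carbon C2 with its oxygen O6. In `C1C[CH:1]=[CH:4]O1` the double bond C1-C4 is part of a five-membered ring, and C4 is bonded to the ring oxygen. To reach `CC[C:3]1=[CH:2][O:6][C@@H:4]2OCC[C@@H:1]2[CH2:5]1`, C5-C1 forms and O6-C4 forms. The reacting atoms make a ring of six at the transition state, whose shape is exo.

The forecaster reasoned that the ring oxygen pushes electron density onto C1, and that C1 would pair well with the methylene carbon C5. It reasoned that this polar pairing should keep the barrier down, while the ethyl group on C3 and the cost of distorting the two partners should push it up somewhat. For the reaction energy, the forecaster argued that two pi bonds are traded for two sigma bonds, so that energy should be released. It expected the release to be smaller than in an all-carbon case, because a carbonyl pi bond would be given up.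

A convention is needed here: the level is ωB97M-V/def2-TZVP//B3LYP-D3(BJ)/def2-SVP in the gas phase and the energies are given in electronic energy, unless something else is named; a barrier is counted from the separated molecules. At the saddle point the calculation finds a 22.5 kcal/mol barrier in electronic energy above the separated molecules at ωB97M-V/def2-TZVP//B3LYP-D3(BJ)/def2-SVP in the gas phase. On the height of this climb, the blind forecast of 18.0 kcal/mol for the barrier in electronic energy above the separated molecules at ωB97M-V/def2-TZVP//B3LYP-D3(BJ)/def2-SVP in the gas phase lies 4.5 kcal/mol under the calculated value. The two sides of the step are linked by a reaction energy in electronic energy between the separate, relaxed molecules of the two sides at ωB97M-V/def2-TZVP//B3LYP-D3(BJ)/def2-SVP in the gas phase that comes to -32.8 kcal/mol. The blind forecast of -24.0 kcal/mol for the reaction energy in electronic energy between the separate, relaxed molecules of the two sides at ωB97M-V/def2-TZVP//B3LYP-D3(BJ)/def2-SVP in the gas phase lies 8.8 kcal/mol over the calculated value.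

The same saddle point can be quoted in other kinds of energy. With the vibrational ground state included, it becomes a 24.3 kcal/mol barrier in electronic energy with zero-point energy above the separated molecules at ωB97M-V/def2-TZVP//B3LYP-D3(BJ)/def2-SVP in the gas phase. The thermal terms then give a 23.5 kcal/mol barrier in enthalpy above the separated molecules at ωB97M-V/def2-TZVP//B3LYP-D3(BJ)/def2-SVP in the gas phase. Next in the series stands a 37.3 kcal/mol barrier in free energy (harmonic, 1 atm) above the separated molecules at ωB97M-V/def2-TZVP//B3LYP-D3(BJ)/def2-SVP in the gas phase. The treatment after Grimme places the entropy of each vibration between that of a harmonic oscillator and that of a free rotor, closer to the rotor the softer the vibration, while zero-point energy and enthalpy stay harmonic. Applied to this step, it yields a 37.8 kcal/mol barrier in free energy (low modes after Grimme, 1 atm) above the separated molecules at ωB97M-V/def2-TZVP//B3LYP-D3(BJ)/def2-SVP in the gas phase. With the other standard state one arrives at a 35.9 kcal/mol barrier in free energy (low modes after Grimme, 1 M) above the separated molecules at ωB97M-V/def2-TZVP//B3LYP-D3(BJ)/def2-SVP in the gas phase.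

The level can be varied as well: with the saddle point and the minima on both sides kept as optimised at B3LYP-D3(BJ)/def2-SVP, the barrier in electronic energy above the separated molecules in the gas phase comes to 14.7 kcal/mol at B3LYP-D3(BJ)/def2-SVP, 19.0 kcal/mol at M06-2X/6-31G(d), 16.5 kcal/mol at PBE0-D3(BJ)/def2-TZVP, 18.6 kcal/mol at ωB97X-D/def2-SVP and 22.5 kcal/mol at ωB97M-V/def2-TZVP. For the medium, two continuum models of acetonitrile were applied. Going from the gas phase to a conductor-like polarizable continuum model of acetonitrile at B3LYP-D3(BJ)/def2-SVP, in electronic energy, moves the barrier, counted from the separated molecules, by 0.6 kcal/mol, which counts as about the same. Going from the gas phase to the SMD (solvation model based on density) continuum model of acetonitrile at B3LYP-D3(BJ)/def2-SVP, in electronic energy, moves the barrier, counted from the separated molecules, by 0.6 kcal/mol, which counts as about the same.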